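Start with the ring in which the bonds change, the six-membered ring on the left of this reaction: `N#CC[C@@H:1]1[CH:8]=[CH:5][CH2:3][S@:9](=O)[O:4]1>>N#CC/[CH:1]=[CH:8]/[CH:5]=[CH2:3].O=[S:9]=[O:4]`. The step drawn here, read from left to right, is a retro-hetero-Diels-Alder loss of sulfur dioxide from a sultine to a diene. What do you have on the left? One molecule, whose ring runs C1, C8, C5, C3, S9, O4 and back to C1. C1 is a stereocentre: it carries one hydrogen and a cyanomethyl group, and it is bonded to the ring oxygen O4. C8 and C5 are joined by the ring's carbon-carbon double bond, and each bears one hydrogen. C3 is a methylene group between C5 and the sulfur. S9 is a stereocentre too: it bears a doubly bonded oxygen outside the ring, beside its single bonds to C3 and O4. Which bonds break? Two: C3-S9 and C1-O4. What becomes of the others? C5-C8 drops to a single bond. C3-C5 and C8-C1 each rise to a double bond, and O4-S9 rises to a double bond. The four carbons now form a diene: C3 is a terminal methylene, and C1 bears one hydrogen and the cyanomethyl group, which is drawn trans to C5 across C8-C1. S9 with its two oxygens is sulfur dioxide, the second product. B3LYP-D3(BJ)/def2-SVP for energies, geometries and harmonic frequencies alike, an ideal gas at 298.15 K and 1 atm; in this class one molecule passes through the saddle point, and barriers count from the reactant at its lowest located minimum. To reach a free energy of activation the electronic barrier is corrected for zero-point energy, for thermal enthalpy and, through minus the temperature times its change, for entropy. -2.6 kcal/mol: that is the correction of this step, whose barrier is 22.1 kcal/mol in electronic energy and 19.5 kcal/mol in free energy. -1.0 kcal/mol is the entropy term by itself: translation and nearly all rotation of the single molecule carry through to the saddle point unchanged. Over 324 counted steps of the class: a median correction of -1.9 kcal/mol, -2.3 kcal/mol to -1.2 kcal/mol for four in five; this step's correction lies under that range. For a further step of the class: its electronic barrier less 1.9 kcal/mol, margin 0.7 kcal/mol: enough in at least four of five counted steps. For this step the median correction gives 20.2 kcal/mol, the computed barrier 19.5 kcal/mol: a gap of 0.7 kcal/mol, inside the margin; the margin is the longer of that range's two sides from the median, so a step beyond the end nearer the median can still lie inside it.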